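`C[C:7]1=[C:2](c2ccccc2Cl)[CH2:4][C:9](=[O:6])[CH2:8]1`

A first thought on seeing these structures goes to the carbonyl carbon C9: `C[C:7]1=[C:2](c2ccccc2Cl)[CH2:4][C:9](=[O:6])[CH2:8]1>>C[C:7]([C:2](c1ccccc1Cl)=[CH2:4])=[CH2:8].[C-:9]#[O+:6]`. The forecaster reasoned that C9 should leave the ring with its oxygen in one motion.

What can be read off the drawing alone? The five-membered ring runs from C7 to C2, C4, C9 and C8, then back to C7. C9 carries the carbonyl oxygen O6, C2 carries a chlorophenyl group and C7 carries a methyl group. Two bonds break: C4-C9 and C8-C9. C4-C2 and C7-C8 each rise to a double bond, C2-C7 drops to a single bond, and C9-O6 ends as the triple bond of carbon monoxide.

The step drawn here, read from left to right, is a cheletropic loss of carbon monoxide from a cyclic ketone to a diene.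

What has to be settled, then? Three things: how high the climb is, how long the two breaking bonds are at the transition state, and where that transition state lies on the way from one end to the other.

The forecaster reasoned that loosening two carbon-carbon sigma bonds at once would be a demanding thermal step. It pictured C9 pivoting through a bent geometry so that its lone pair could develop. It expected the aryl group on C2 and the methyl group on C7 to ease the step through conjugation with the developing diene, so that the barrier would sit under that of an unsubstituted ring.

On the geometry, both breaking bonds were expected to be long and stretched to a similar degree. The forecaster argued that the aryl group on C2 should support partial radical or allylic character at C4 better than the methyl group on C7 could at C8, a premise that is probably mistaken, since each group sits on the middle carbon of the allyl unit concerned and gives little support from there. It concluded that C4-C9 should be the longer of the two. The forecaster judged that the transition state would be central.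

Each of these claims needs its own test, and the lengths are the plainest place to begin. Take C4-C9. The optimised structures have a C4-C9 distance of 1.53 Å at the reactant end of the path and a C4-C9 distance of 2.07 Å at the transition state. The forecast of 2.25 Å for C4-C9 came out 0.18 Å too long.

The same question goes to the other ring bond of C9. The calculation shows a C8-C9 distance of 1.53 Å at the reactant end of the path and a C8-C9 distance of 2.14 Å at the transition state. The forecast of 2.18 Å for C8-C9 came out 0.04 Å too long, which counts as a hit.

How do the two stand against each other? C4-C9 at the transition state, 2.07 Å, is shorter than C8-C9, 2.14 Å. The forecast that C4-C9 would be the longer of the two does not hold.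

A distance alone leaves a question open: how much of each bond remains at the transition state? Bond orders can answer that, and charges are IAO charges and bond orders are Wiberg bond orders in the IAO basis, at B3LYP-D3(BJ)/def2-SVP. The calculation assigns C4-C9 with a bond order of 0.44 at the transition state and C8-C9 with a bond order of 0.40.

How far is that along the whole way to the products? C4-C9 has covered 55% of the way to its product bond order, and C8-C9 has covered 59% of the way to its product bond order. On average the two breaking bonds stand at 57% of their change in bond order. The blind forecast that the transition state would be central holds: this is a central transition state. Set side by side, at the transition state, C8-C9 and C4-C9 are about equally far along.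

Do the remaining bonds tell the same thing? The carbon skeleton has C4-C2 with a bond order of 1.38 at the transition state, C7-C8 with a bond order of 1.42 and C2-C7 with a bond order of 1.34. The departing unit has C9-O6 with a bond order of 2.23.

What of the charges on the atoms that part company? The carbonyl carbon comes with 0.39 e on C9 at the reactant end of the path and 0.20 e on C9 at the transition state. Its neighbour on one side has -0.30 e on C4 at the reactant end of the path and -0.26 e on C4 at the transition state. Its neighbour on the other side has -0.31 e on C8 at the reactant end of the path and -0.28 e on C8 at the transition state.

Does anything stand between the two ends of the path? The path runs in one stage.

That leaves the energy, and a sceptic wants its terms fixed before accepting any figure. Barriers are counted from the minimum at the reactant end of the path; unless something else is named they are given in electronic energy, in the gas phase, at ωB97M-V/def2-TZVP//B3LYP-D3(BJ)/def2-SVP.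

What does the whole change cost? The calculation gives a reaction energy of 26.4 kcal/mol in electronic energy between the minima at the two ends of the path at ωB97M-V/def2-TZVP//B3LYP-D3(BJ)/def2-SVP in the gas phase.

And how high is the climb itself? The answer is a barrier in electronic energy above the minimum at the reactant end of the path at ωB97M-V/def2-TZVP//B3LYP-D3(BJ)/def2-SVP in the gas phase that comes to 57.5 kcal/mol. The blind forecast of 47.0 kcal/mol for the barrier in electronic energy above the minimum at the reactant end of the path at ωB97M-V/def2-TZVP//B3LYP-D3(BJ)/def2-SVP in the gas phase came out 10.5 kcal/mol too low.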